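Start with what is drawn. `CO[C:4]([CH:1]=[CH2:5])=[CH2:8].C/[CH:3]=[CH:6]/C=O>>CO[C:4]1=[CH:1][CH2:5][C@@H:3](C)[C@H:6](C=O)[CH2:8]1` The diene `[CH2:5]=[CH:1][C:4](=[CH2:8])OC` carries a methoxy group on C4, and the diene `[CH2:5]=[CH:1][C:4](=[CH2:8])Cl` carries a chlorine in that same place. The partner in both reactions is `C/[CH:3]=[CH:6]/C=O`, with a methyl group on C3 and an aldehyde group on C6. Two bonds form, C5-C3 and C8-C6, and a ring of six atoms closes. Around that ring, C1-C4 rises to a double bond, while C5-C1, C4-C8 and C3-C6 each drop to a single bond. The one change between the two reactions is the group on C4. That atom gains no new bond of its own to the partner, yet it stands directly beside C8, and C8 is one of the two diene atoms that do.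

The forecaster reasoned that the methoxy group would be a strong donor through its oxygen lone pair. That donation should lift the highest occupied orbital of the diene and should ease the closing of C8-C6 at the aldehyde-bearing carbon. Chlorine would be a much weaker donor, and it would also pull density out of the diene. The forecaster expected the methoxy member to have the lower barrier, and it guessed a figure for the gap.

The level is ωB97M-V/def2-TZVP//B3LYP-D3(BJ)/def2-SVP in the gas phase, the energies are given in electronic energy and a barrier is counted from the separated molecules, unless something else is named. The blind forecast that the methoxy member would have the lower barrier does not hold: the barrier in electronic energy above the separated molecules at ωB97M-V/def2-TZVP//B3LYP-D3(BJ)/def2-SVP in the gas phase for the chloro member, 19.6 kcal/mol, is lower than that for the methoxy member, 22.3 kcal/mol. On the size of the difference, the blind forecast of 4.0 kcal/mol for the gap by which the methoxy member would lie below the other, both barriers taken in electronic energy above the separated molecules at ωB97M-V/def2-TZVP//B3LYP-D3(BJ)/def2-SVP in the gas phase, came out 6.7 kcal/mol too large. Between the two dienes, the barrier in electronic energy above the separated molecules at ωB97M-V/def2-TZVP//B3LYP-D3(BJ)/def2-SVP in the gas phase of the chloro member lies 2.7 kcal/mol below that of the methoxy member. From the method used for the geometries, the barrier in electronic energy above the separated molecules at B3LYP-D3(BJ)/def2-SVP in the gas phase for the chloro member, 12.8 kcal/mol, is lower than that for the methoxy member, 15.0 kcal/mol.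

Now to the transition states themselves, where the drawing can no longer help. Charges are IAO charges and bond orders are Wiberg bond orders in the IAO basis, at B3LYP-D3(BJ)/def2-SVP. The transition state is early in both members. The varied group stands beside C8. The bonds to ask about next are C8-C6 and the other new bond, C5-C3, in each member. For these two new bonds, C5-C3 is further along than C8-C6 at the transition state of the methoxy member, and at the transition state of the chloro member, C5-C3 is further along than C8-C6. How evenly do the two new bonds grow in each member? The synchronicity at the transition state of the methoxy member, 0.70, is smaller than that at the transition state of the chloro member, 0.77. Next come the overall progress of the forming bonds and three of the reacting carbons, and there the two members are about the same in the mean share of their change in bond order that the two forming bonds have made, the charge on C5, the charge on C3 and the charge on C6, all at the transition state. As for where the step ends, the reaction energy in electronic energy between the separate, relaxed molecules of the two sides at ωB97M-V/def2-TZVP//B3LYP-D3(BJ)/def2-SVP in the gas phase for the chloro member, -43.7 kcal/mol, is lower than that for the methoxy member, -42.4 kcal/mol. That leaves the carbon right beside the varied group. On C8 itself, the charge on C8 at the transition state of the chloro member, -0.27 e, is more positive than that at the transition state of the methoxy member, -0.33 e. Does the charge on C8 go along with the barrier in this pair?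

In this pair the lower barrier in electronic energy above the separated molecules at ωB97M-V/def2-TZVP//B3LYP-D3(BJ)/def2-SVP in the gas phase goes with the less negative charge on C8 at the transition state.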